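`C1CC1[N+:1](=[CH2:5])[O-:9].Fc1ccccc1[C:4]#[CH:3]`

Five atoms form the ring in which the bonds change: C5, N1 and O9 in one molecule, C4 and C3 in the other. Take nothing on trust and check each label against the drawing. The reaction as drawn runs `C1CC1[N+:1](=[CH2:5])[O-:9].Fc1ccccc1[C:4]#[CH:3]>>Fc1ccccc1[C:4]1=[CH:3][O:9][N:1](C2CC2)[CH2:5]1`.

The step drawn here, read from left to right, is a 1,3-dipolar cycloaddition of a nitrone to an alkyne.

Now the atoms, one at a time. In `[CH2:5]=[N+:1]([O-:9])C1CC1`, N1 carries a cyclopropyl ring and a formal positive charge; it is joined to C5 by a double bond and to O9, which has a formal negative charge, by a single bond. C5 is a methylene end. In `[CH:3]#[C:4]c1ccccc1F`, C4 carries a benzene ring with a fluorine on the neighbouring ring carbon, and a triple bond joins C4 to C3, which bears one hydrogen. Nothing links the two molecules as drawn, so two bonds must form: C5-C4 and O9-C3. The atoms to watch are C5 and C4 on one side of the ring, O9 and C3 on the other. In the drawn product C5-N1 drops to a single bond, and C4-C3 is a double bond where the alkyne has a triple one. The new ring in `Fc1ccccc1[C:4]1=[CH:3][O:9][N:1](C2CC2)[CH2:5]1` holds N1, O9, C3, C4 and C5. The fluorine and the cyclopropyl ring stand outside it.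

A sceptic asks for the terms of any number. Unless something else is named, an energy here is an electronic energy at B3LYP-D3(BJ)/def2-SVP in the gas phase and a barrier is counted from the complex of the two partners. Likewise, by bond order is meant the Wiberg bond order in the IAO basis. The path has a single stage.

Where on the path does the transition state lie? 43% of the stretch of the path in which the bonds change lies before the transition state. How far have the forming bonds come there? At the transition state the two forming bonds stand, on average, at 33% of their change in bond order; under 40% counts as early and over 60% as late, so it is early; the per cent of the stretch measures something else, the place on the way. And how high does it stand? The climb to it comes to a 16.4 kcal/mol barrier in electronic energy above the complex of the two partners at B3LYP-D3(BJ)/def2-SVP in the gas phase. Right beside it stands a 19.0 kcal/mol barrier in electronic energy above the complex of the two partners at ωB97M-V/def2-TZVP//B3LYP-D3(BJ)/def2-SVP in the gas phase.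

What separates C5 from C4, and O9 from C3, just past the saddle? 49% into the stretch of the path in which the bonds change, the electronic energy at B3LYP-D3(BJ)/def2-SVP in the gas phase stands at 15.8 kcal/mol above the complex of the two partners; C5-C4 is 2.13 Å long (bond order 0.42), O9-C3 is 1.96 Å long (0.45). And what do C5-C4 and O9-C3 measure close to the end of the stretch? 97% into that stretch the energy stands at -26.9 kcal/mol; C5-C4 is 1.58 Å long (bond order 0.94), O9-C3 is 1.43 Å long (1.01).

From the point at 97% of that stretch the energy has 12.8 kcal/mol yet to fall to the minimum at the product end of the path. The calculation gives a -39.7 kcal/mol reaction energy in electronic energy between the minima at the two ends of the path at B3LYP-D3(BJ)/def2-SVP in the gas phase.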